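`CC(C)/[CH:7]=[CH:2]\[CH2:4][N:3]=[N+:1]=[N-:9]`

N9-C7 has to form and N3-C4 has to break in `CC(C)/[CH:7]=[CH:2]\[CH2:4][N:3]=[N+:1]=[N-:9]>>CC(C)[C@H:7]([CH:2]=[CH2:4])[N:9]=[N+:1]=[N-:3]`. As drawn, from left to right, this step is a [3,3]-sigmatropic shift of an allylic azide (Winstein rearrangement). The reactant is an open-chain azide built on the three carbons C7, C2 and C4, with a cis double bond between C7 and C2. C4 is a methylene carbon that carries the azide through N3; N1 is the central nitrogen of the azide and N9 its free end. C7 bears one hydrogen and an isopropyl group, and C2 bears one hydrogen. On the product side the azide hangs on C7 through N9, and N3 is the free end. C2-C7 drops to a single bond and C4-C2 rises to a double bond, which gives a terminal vinyl group on C7. C7 then carries four different groups, hydrogen, isopropyl, vinyl and azide, and it is a stereocentre, drawn as one enantiomer. The geometries come from B3LYP-D3(BJ)/def2-SVP and stay the same at both levels; all energies are electronic energies in the gas phase; each reaction energy is taken between the reactant and the product, each at its lowest located minimum. This step's reaction energy is 0.6 kcal/mol at B3LYP-D3(BJ)/def2-SVP and -0.1 kcal/mol at ωB97M-V/def2-TZVP: the reaction energy shifts by -0.7 kcal/mol; the reaction energy's sign turns between the two levels. Among the 108 steps counted for this class, the median shift is -1.6 kcal/mol, with eight of ten between -2.5 kcal/mol and -0.5 kcal/mol; this step is among those counted and lies inside that span. Given a further step of the class, its reaction energy at B3LYP-D3(BJ)/def2-SVP less 1.6 kcal/mol stands for the one at ωB97M-V/def2-TZVP, allowing 1.1 kcal/mol, as far as that span reaches from the median; that margin is on the change of level alone. This step by the rule: 0.6 kcal/mol less 1.6 kcal/mol comes to -1.0 kcal/mol; the value computed at ωB97M-V/def2-TZVP is -0.1 kcal/mol, a gap of 0.9 kcal/mol, inside the margin.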